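On seeing the structures, the forecaster thought of one pericyclic transition state for the whole change, with carbon dioxide split off from a diene.

As drawn, the reactant `O=[C:5]1[CH2:6][C:2](c2ccccc2Cl)=[CH:1][CH2:8][O:7]1` is a six-membered ring of five carbons and one oxygen. C5 carries the carbonyl oxygen and is bonded to O7 and C6. C6 is a methylene carbon bonded to C2. C2 bears an aryl group with chlorine in the ortho position and is double-bonded to C1. C1 is bonded to the methylene carbon C8, and C8 is bonded to O7. The products are `O=[C:5]=[O:7]` and the diene `[CH2:8]=[CH:1][C:2](=[CH2:6])c1ccccc1Cl`. Two bonds break, C6-C5 and C8-O7. Each of C6-C2, C1-C8 and O7-C5 rises to a double bond, and C2-C1 drops to a single bond.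

The forecaster pictured both ring bonds stretching at once in that single structure, and it expected the carbonyl group to straighten toward a linear carbon dioxide. Such a loss should be hard. The forecaster reasoned that carbon dioxide would be a poor partner in either direction. It thought the gain from the two carbon-oxygen double bonds would come late. It argued that the ester stabilisation linking C5 and O7 would have to be sacrificed on the way. The aryl group on C2 should stabilise the developing allylic character at C2 and C1 by conjugation, which should bring the barrier down a little. The ortho chlorine should twist the ring somewhat and blunt that help. The forecaster inferred one figure for the barrier from this balance.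

The forecaster argued that the two breaking bonds would not go in step. It reasoned that C8-O7 would be polar and that the oxygen lone pairs feeding into the incipient carbon dioxide would aid its loosening. C8-O7 was thought to stay the shorter of the two at the transition state, and C6-C5 was thought to be the more stretched. The forecaster concluded that both bonds would be substantially broken before the new double bonds had formed, and that the transition state would therefore be central between reactant and products.

As drawn, from left to right, this step is a retro-hetero-Diels-Alder loss of carbon dioxide from a 3,6-dihydro-2-pyranone to a diene.

For the energies, the level is PBE0-D3(BJ)/def2-TZVP//B3LYP-D3(BJ)/def2-SVP in the gas phase and the energies are given in electronic energy with zero-point energy, unless something else is named; a barrier is counted from the reactant at its lowest located minimum. The overall balance of the step in the calculation is a reaction energy in electronic energy with zero-point energy between the separate, relaxed molecules of the two sides at PBE0-D3(BJ)/def2-TZVP//B3LYP-D3(BJ)/def2-SVP in the gas phase that comes to 1.7 kcal/mol. The surrounding medium enters through continuum models. Going from the gas phase to a conductor-like polarizable continuum model of acetonitrile at B3LYP-D3(BJ)/def2-SVP, in electronic energy, lowers the barrier, counted from the reactant at its lowest located minimum, by 2.1 kcal/mol. Alongside it, going from the gas phase to the SMD (solvation model based on density) continuum model of acetonitrile at B3LYP-D3(BJ)/def2-SVP, in electronic energy, lowers the barrier, counted from the reactant at its lowest located minimum, by 1.3 kcal/mol. Now the height of the climb itself. On the geometries optimised at B3LYP-D3(BJ)/def2-SVP, the saddle point's and those of the minima on both sides, the barrier in electronic energy with zero-point energy above the reactant at its lowest located minimum in the gas phase comes to 34.8 kcal/mol at B3LYP-D3(BJ)/def2-SVP, 32.2 kcal/mol at B3LYP-D3(BJ)/def2-TZVP, 41.8 kcal/mol at M06-2X/6-311+G(d,p), 40.3 kcal/mol at PBE0-D3(BJ)/def2-SVP and 38.0 kcal/mol at PBE0-D3(BJ)/def2-TZVP. The blind forecast of 36.0 kcal/mol for the barrier in electronic energy with zero-point energy above the reactant at its lowest located minimum at PBE0-D3(BJ)/def2-TZVP//B3LYP-D3(BJ)/def2-SVP in the gas phase was 2.0 kcal/mol too low, which counts as a hit.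

Attention moves to the geometry of the ring. The path takes the carbon-carbon bond through a C6-C5 distance of 1.52 Å at the reactant end of the path and a C6-C5 distance of 1.72 Å at the transition state. The forecast of 2.15 Å for C6-C5 was 0.43 Å too long. The carbon-oxygen bond passes through a C8-O7 distance of 1.43 Å at the reactant end of the path and a C8-O7 distance of 2.23 Å at the transition state. The forecast of 2.05 Å for C8-O7 was 0.18 Å too short.

The saddle point has a single imaginary frequency of 444i cm-1. Of the stretching of the two breaking bonds in the imaginary mode, C6-C5 makes up 46%. For the electronic structure, the charges are IAO charges and the bond orders are of Wiberg's kind, in the IAO basis, at B3LYP-D3(BJ)/def2-SVP. The two breaking bonds have a C6-C5 bond order of 0.67 at the transition state and a C8-O7 bond order of 0.26. In the carbon chain of the diene the optimised structure has a C6-C2 bond order of 1.22, a C1-C8 bond order of 1.53 and a C2-C1 bond order of 1.36. The departing carbon dioxide unit has an O7-C5 bond order of 1.51.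

How far have the breaking bonds come? C6-C5 has made 30% of its change in bond order, and C8-O7 has made 72% of its change in bond order. Along the path the bonds change in one stage. On average the two breaking bonds stand at 51% of their change in bond order at the transition state, with a synchronicity of 0.59 at the transition state. The blind forecast that the transition state would be central holds: the transition state is central. For steps of this kind the more reliable ωB97M-V/def2-TZVP puts the reaction energy about 3 kcal/mol lower than PBE0-D3(BJ)/def2-TZVP does, which would make it about -1 kcal/mol with zero-point energy for this step. With zero-point energy the step then lies too near zero to be called uphill or downhill.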